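The step is drawn as `N[C:7](O)=[O:5].C[O:3][CH2:2]C>>C[O:3][C@:7](N)(O)[O:5][CH2:2]C`. Carbamic acid, `N[C:7](=[O:5])O`, carries at its carbonyl carbon C7 an amino group, a hydroxyl group and the doubly bonded oxygen O5, and C7 holds no hydrogen. Ethyl methyl ether, `C[CH2:2][O:3]C`, has O3 between a methyl group and C2, the methylene carbon of the ethyl group, which bears two hydrogens. Neither molecule bears a formal charge. The steps of one class all share one pattern of changing bonds between the same elements; in this step two carbon-oxygen bonds form, a carbon-oxygen bond breaks and a carbon-oxygen double bond becomes a single bond; the members are steps that start from two molecules, taken from a public data set and computed anew. Of a structure only the changing bonds, and which of them have an atom in common, decide on membership; 10 non-hydrogen atoms is the largest member's size. The bond C2-O3 breaks, which parts the ether into a methoxy unit and an ethyl unit. The methoxy unit goes to the carbonyl carbon, where O3-C7 forms. The ethyl unit goes to the carbonyl oxygen, where C2-O5 forms, and C7-O5 drops to a single bond. At the saddle point the reacting atoms C2, O3, C7 and O5 form a ring of four atoms. The product, `C[CH2:2][O:5][C@@:7](N)(O)[O:3]C`, is one molecule in which C7 bears four different groups, methoxy, ethoxy, hydroxyl and amino, and is drawn as a stereocentre with a defined configuration. O3 now has C7 and its methyl carbon as neighbours, and O5 has C7 and C2. Electronic energies in the gas phase, barriers from the separated molecules; both levels on geometries from B3LYP-D3(BJ)/def2-SVP. This step's barrier reads 82.0 kcal/mol at B3LYP/def2-SVP and 76.0 kcal/mol at B3LYP-D3(BJ)/def2-SVP, a move by -6.0 kcal/mol. Its class, 102 steps computed alike, has a median of -4.5 kcal/mol for that change, with eight of ten from -6.0 kcal/mol to -3.7 kcal/mol: this step lies at the lower edge of that span. For a next step of this class computed alike, add the class's median to its barrier at B3LYP/def2-SVP and allow 1.5 kcal/mol either way for the barrier at B3LYP-D3(BJ)/def2-SVP: eight of ten or more of the counted steps lay inside. On this step itself the barrier at B3LYP/def2-SVP lies 6.0 kcal/mol from the one at B3LYP-D3(BJ)/def2-SVP; the median added brings it to 77.5 kcal/mol, 1.5 kcal/mol away: within the allowance. This step is itself among the 102 steps counted.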